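`COC(OC)[C:9]([C-:3](C(F)(F)F)[N+:5](C)=[CH2:1])=[O:4]>>COC(OC)[C:9]1=[C:3](C(F)(F)F)[N:5](C)[CH2:1][O:4]1`

`CCC[C:9]([C-:3](C(F)(F)F)[N+:5](C)=[CH2:1])=[O:4]>>CCC[C:9]1=[C:3](C(F)(F)F)[N:5](C)[CH2:1][O:4]1`

Taken from left to right as drawn, each of the two reactions is a ring closure of an acyl azomethine ylide to a 4-oxazoline.

The dimethoxymethyl member and the propyl member are built on the same core. On the left-hand side of each stands an open-chain ylide. Its methylene end, C1, is doubly bonded to a positively charged nitrogen, N5, which carries a methyl group and is joined to C3. C3 bears the formal negative charge and a trifluoromethyl group, and it is bonded to the carbonyl carbon C9, whose oxygen is O4.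

The right-hand side of each is a ring of five atoms with no formal charges. The change of bonds is the same in both members. C1-O4 forms, and this new bond closes the ring. C3-C9 rises to a double bond. N5-C1 drops to a single bond, and C9-O4 drops to a single bond. No bond breaks as drawn.

The one group that differs stands on C9: a dimethoxymethyl group in the dimethoxymethyl member, a propyl group in the propyl member. On the left-hand side it sits on the carbonyl carbon, directly on an atom whose bonds change. On the right-hand side it sits on the same atom, now a ring carbon doubly bonded to C3 and singly bonded to O4. The new bond does not touch that carbon: O4, one end of C1-O4, stands next to it.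

Gas phase and electronic energy are common to the four reaction energies; reactants and products keep the structures optimised at B3LYP-D3(BJ)/def2-SVP, at whichever level their energy is computed; a reaction energy is, for both members, the difference between the reactant and the product, each at its lowest located minimum, left-hand side subtracted from right-hand side; lower means further towards the negative; at 1.0 kcal/mol or less apart, two reaction energies are too close to call.

For the reaction energy at B3LYP/def2-SVP the calculation returns -8.3 kcal/mol for the dimethoxymethyl member and -12.0 kcal/mol for the propyl member: the propyl member is lower in reaction energy by 3.7 kcal/mol.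

The dimethoxymethyl member has a reaction energy of -7.4 kcal/mol at B3LYP-D3(BJ)/def2-SVP, the propyl member one of -11.6 kcal/mol; the propyl member's reaction energy is the lower of the two, by 4.2 kcal/mol.

The difference, the propyl member's reaction energy less the dimethoxymethyl member's, is itself a reaction energy: that of a formal exchange, the propyl member's reaction run forwards and the dimethoxymethyl member's run backwards.

From B3LYP/def2-SVP to B3LYP-D3(BJ)/def2-SVP, +0.9 kcal/mol is the shift of the dimethoxymethyl member's reaction energy and +0.4 kcal/mol that of the propyl member's; with its sign, the difference is -3.7 kcal/mol before and -4.2 kcal/mol after the change, 0.5 kcal/mol apart.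

For this class the count runs over 30 pairs, which draw on 33 reactions: a pair's difference changes by a median of 0.5 kcal/mol, against 0.5 kcal/mol for a reaction energy alone, both as sizes; in eight pairs out of ten the change is 0.8 kcal/mol or less; a lower member can be named at B3LYP/def2-SVP in 22 pairs: at B3LYP-D3(BJ)/def2-SVP the same member is lower in 22, the other in none, and the call is too close in none; the pairs counted for the class include this pair.

On a further pair from this class, the difference at B3LYP/def2-SVP is kept as the estimate at B3LYP-D3(BJ)/def2-SVP, with 0.8 kcal/mol either way covering eight cases out of ten; the ranking is kept in 22 of 22 ranked pairs; in this class one reaction energy alone shifts no more than a difference changes: 0.5 kcal/mol against 0.5 kcal/mol in the median; what is measured is the change of level, not the error of either level.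

The rule, applied to this pair, misses by 0.5 kcal/mol, within the 0.8 kcal/mol allowed; and the propyl member keeps the lower reaction energy from B3LYP/def2-SVP to B3LYP-D3(BJ)/def2-SVP.

How often such an estimate holds was counted on some computed cases of the class; for further cases it may hold less often.

With the geometries unchanged, a better level, ωB97M-V/def2-TZVP, gives reaction energies of -14.9 kcal/mol for the dimethoxymethyl member and -17.5 kcal/mol for the propyl member.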